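What a forecaster can see here is the drawn reaction and the bonds that change in it: `C[C:9](=[O:2])[C:10](C(F)(F)F)=[C:4]=[O:6].C[C:7]#[CH:5]>>C[c:9]1[o:2][c:7](C)[cH:5][c:4](=[O:6])[c:10]1C(F)(F)F`. Energies, bond orders and the lengths at the saddle point stay out of its sight. As drawn, from left to right, this step is a [4+2] cycloaddition of an alpha-oxoketene with an alkyne to a 4H-pyran-4-one. Partner A is `C[C:9](=[O:2])[C:10](=[C:4]=[O:6])C(F)(F)F`, which bears O2, C4, O6, C9 and C10, and partner B is `[CH:5]#[C:7]C`, which bears C5 and C7.

In partner A, C9 carries a methyl group and the carbonyl oxygen O2. The ketene carbon C4 carries O6 and is double-bonded to C10, which bears the trifluoromethyl group. C9 is joined to C10, so the chain O2, C9, C10, C4 runs through four atoms. Partner B has a triple bond between C7, which bears a methyl group, and C5, which bears hydrogen. Two bonds form, O2-C7 and C4-C5. The product as drawn is a six-membered ring that holds one oxygen. In that ring, O6 stays on C4 as a carbonyl oxygen.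

The forecaster reasoned that C4 would be the electrophilic centre of the four-atom chain. It reasoned that the trifluoromethyl group on C10 would pull electron density out of that chain. The forecaster pictured partner B as the electron-rich side, with the methyl group on C7 pushing density toward C5. The forecaster concluded that C4-C5 should run ahead, while O2-C7 would trail and would close mostly after the saddle point. The forecaster expected O2-C7 to be the longer of the two distances at the saddle point and guessed a figure for each. The forecaster reasoned that the linear triple bond would have to bend and that the ketene would lose its cumulene stabilization. It thought the charge-transfer push between the partners would pay for these costs only in part. The forecaster then guessed a figure for the barrier above the complex of the two partners. The forecaster judged that the transition state would be central, since one bond would be advanced, the other would be scarcely begun and the ring would still be unfinished.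

The first question is how high the saddle point stands. The level is ωB97M-V/def2-TZVP//B3LYP-D3(BJ)/def2-SVP in the gas phase and the energies are given in electronic energy, unless something else is named; a barrier is counted from the complex of the two partners. Keeping the structures of the saddle point and of the minima on both sides as B3LYP-D3(BJ)/def2-SVP gave them, the barrier in electronic energy above the complex of the two partners in the gas phase is 18.7 kcal/mol at B3LYP-D3(BJ)/def2-SVP, 24.2 kcal/mol at M06-2X/def2-TZVP, 18.3 kcal/mol at PBE0-D3(BJ)/def2-TZVP, 23.9 kcal/mol at ωB97X-D/6-311+G(d,p) and 24.0 kcal/mol at ωB97M-V/def2-TZVP. The blind forecast of 24.0 kcal/mol for the barrier in electronic energy above the complex of the two partners at ωB97M-V/def2-TZVP//B3LYP-D3(BJ)/def2-SVP in the gas phase is exactly the calculated value and counts as a hit. The path runs in one stage and closes at the product, with a -52.1 kcal/mol reaction energy in electronic energy between the minima at the two ends of the path at ωB97M-V/def2-TZVP//B3LYP-D3(BJ)/def2-SVP in the gas phase.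

The next matter is what each partner pays in distortion. The electronic distortion energy of partner B at B3LYP-D3(BJ)/def2-SVP in the gas phase, 8.0 kcal/mol, is smaller than that of partner A, 20.3 kcal/mol. Opposing that stands an electronic interaction energy of -16.3 kcal/mol between the two distorted partners at the transition state at B3LYP-D3(BJ)/def2-SVP in the gas phase.

Now the geometry of the saddle point, one new bond at a time. The optimised structure has C4-C5 at 1.97 Å at the transition state. The forecast of 2.15 Å for C4-C5 is 0.18 Å longer than the calculated value. On the oxygen side, the calculation places O2-C7 at 2.36 Å. The forecast of 2.75 Å for O2-C7 is 0.39 Å longer than the calculated value. For comparison, the finished ring has C4-C5 at 1.46 Å at the product end of the path and O2-C7 at 1.36 Å.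

There remains the question of how far each bond has come. The charges are IAO charges and the bond orders are of Wiberg's kind, in the IAO basis, at B3LYP-D3(BJ)/def2-SVP. At the saddle point the calculation finds C4-C5 with a bond order of 0.40 at the transition state and O2-C7 with a bond order of 0.10. The chain of partner A shows O2-C9 with a bond order of 1.67, C9-C10 with a bond order of 1.15 and C10-C4 with a bond order of 1.37. Its ketene end has C4-O6 with a bond order of 1.95, and the alkyne of partner B has C7-C5 with a bond order of 2.44. C4-C5 has made 37% of its change in bond order, and O2-C7 has made 10% of its change in bond order. On average the two forming bonds stand at 23% of their change in bond order. The blind forecast that the transition state would be central does not hold: this is an early transition state.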